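Start at the reactant end of the path, before any bond has started to change. Written with its labels, the step runs `CC(=O)O[C:7]1=[CH:8][CH:2]=[CH:4][C@H:5]1[SiH:1](C)C>>CC(=O)O[C:7]1=[CH:5][C@H:4]([SiH:1](C)C)[CH:2]=[CH:8]1`. As drawn, from left to right, this step is a [1,5]-sigmatropic shift of a silyl group around a cyclopentadiene ring.

Read the left-hand structure with me. What do you see? A ring of five carbon atoms with two double bonds in it. Those double bonds are C7-C8 and C2-C4. Which ring atom is saturated? C5, and it is the atom that holds the silyl group: Si1 sits on C5, and C5 also carries one hydrogen. The silicon itself bears one hydrogen and two methyl groups. What flanks C5? On one side stands C4, a ring carbon with one hydrogen. On the other side stands C7, which has no hydrogen and carries the acetoxy group through its ester oxygen. C8 and C2 complete the ring, each with one hydrogen.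

Now go to the right-hand structure. Where has the silicon gone? To C4, the ring neighbour of C5. In the language of bonds, Si1-C5 breaks and Si1-C4 forms. So one bond forms and one breaks, and the two ring carbons involved are directly joined to each other.

What becomes of the double bonds? Walk around the ring and compare the two drawings. C5-C7 rises to a double bond, and C2-C8 rises to a double bond. C4-C2 drops to a single bond, and C8-C7 drops to a single bond. The ring still has five atoms and two double bonds, and they stand at new positions.

What does each reacting atom carry at the product end? C4 is now the saturated ring carbon, with one hydrogen and the silyl group, and its ring neighbours are C5 and C2. C5 keeps its one hydrogen and is doubly bonded to C7. The silicon keeps its hydrogen and its two methyl groups. And the acetoxy group? It stays on C7. On the left, then, the acetoxy-bearing carbon is a direct neighbour of the silyl-bearing carbon; on the right, C5 stands between the two.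

At B3LYP-D3(BJ)/def2-SVP in the gas phase: electronic energies, counted from the minimum at the reactant end of the path; a bond's progress is the share made of its change in Wiberg bond order between the path's two ends. The step has a barrier of 15.4 kcal/mol and a reaction energy of +0.3 kcal/mol. The saddle point has Si1-C4 at 2.22 Å (bond order 0.37) and Si1-C5 at 2.18 Å (bond order 0.40). At the saddle point the two forming and breaking bonds have come 48% of their way on the mean; its class, 152 steps computed alike, has a median of 51%, with eight of ten from 49% to 54%: this step lies at the lower edge of that span, within a point of its end. Halved at the median of their reaction energies, +1.4 kcal/mol, these steps show a median of 50% at the saddle points of the half with the lower reaction energies and of 52% in the other half: in this class the bonds have come less far at the saddle points of the steps with the lower reaction energies; this step is of the half with the lower reaction energies. The 87 classes computed alike, cut in three by their median reaction energies: in the most downhill third (-107.9 kcal/mol to -31.5 kcal/mol) the classes' saddle points lie at a median of 27%, in the middle third at 39%, in the third at the uphill end (-9.5 kcal/mol to +39.7 kcal/mol) at 51%; this step's class, at +1.4 kcal/mol, is of the last third; for related steps textbooks know this direction, the more downhill the earlier the saddle point, as the Hammond postulate. On a next step of this step's class allow for 3 points to either side of the class's median: eight of ten or more of its steps lie within that; less far the lower that next step's reaction energy.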